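`CC(=O)[CH:2]=[N+:9]=[N-:6].CS(=O)(=O)[C:5](C)=[CH2:4]`

The reacting atoms form a ring of five atoms at the saddle point, C2, N9, N6, C5 and C4, in the reaction `CC(=O)[CH:2]=[N+:9]=[N-:6].CS(=O)(=O)[C:5](C)=[CH2:4]>>CC(=O)[C@H:2]1[N:9]=[N:6][C@@:5](C)(S(C)(=O)=O)[CH2:4]1`. The step drawn here, read from left to right, is a 1,3-dipolar cycloaddition of a diazo compound to an alkene.

The diazo compound `CC(=O)[CH:2]=[N+:9]=[N-:6]` carries an acetyl group on C2, with the carbonyl carbon bonded directly to C2, and C2 also bears one hydrogen. From C2 the chain runs through N9, which bears the formal positive charge, to the terminal atom N6, which bears the formal negative charge. The alkene `[CH2:4]=[C:5](C)S(C)(=O)=O` has its double bond between C4 and C5. C4 is the methylene end, with two hydrogens. C5 bears a methyl group and a methylsulfonyl group, attached through sulfur, and carries no hydrogen.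

Two bonds form. C2-C4 forms between the diazo carbon and the methylene end of the alkene, and N6-C5 forms between the terminal nitrogen and the substituted alkene carbon. C2-N9 drops to a single bond, and C4-C5 drops to a single bond. N9 and N6 are joined by a double bond in both the reactant and the product as drawn, and the formal charges on these two atoms are absent from the product. The drawing states which bonds change; it leaves open how far each has changed at the saddle point.

The product `CC(=O)[C@@H:2]1[CH2:4][C@:5](C)(S(C)(=O)=O)[N:6]=[N:9]1` is a five-membered ring that contains the nitrogen-nitrogen double bond. In it, C2 is a ring carbon bearing the acetyl group and one hydrogen, C4 is a ring methylene, and C5 is a ring carbon bearing the methyl and methylsulfonyl groups. Both C2 and C5 are drawn as stereocentres.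

Both barriers count from the separated molecules, at B3LYP-D3(BJ)/def2-SVP, with geometries and harmonic frequencies of that level, as ideal gases at 298.15 K and 1 atm each; in this class two molecules meet at the saddle point. Added here are the changes in zero-point energy and thermal enthalpy and the entropy term, which is minus the temperature times the change in entropy. A correction of +15.1 kcal/mol leads from 7.1 kcal/mol in electronic energy to 22.2 kcal/mol in free energy. The entropy term alone comes to +14.3 kcal/mol: at the saddle point two molecules move as one unit, and free motion has turned into vibration. 641 reactions counted for the class: a median correction of +14.4 kcal/mol, four in five between +13.4 kcal/mol and +15.5 kcal/mol; here it lies inside that range. What to try on a further reaction of the class: add 14.4 kcal/mol, allow a margin of 1.1 kcal/mol; at least four cases in five stayed inside that. 7.1 kcal/mol plus 14.4 kcal/mol makes 21.5 kcal/mol; computed: 22.2 kcal/mol; the gap, 0.7 kcal/mol, lies inside the margin.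

How often such an estimate holds was counted on some computed cases of the class; for further cases it may hold less often.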